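`C[C:2](=O)[n:8]1[n:6][c:3](C)[cH:4][cH:9]1`

One bond to make, C2-N6, and one to break, N8-C2, stand in the reaction `C[C:2](=O)[n:8]1[n:6][c:3](C)[cH:4][cH:9]1>>C[C:2](=O)[n:6]1[c:3](C)[cH:4][cH:9][n:8]1`. What is called its class here: steps of two public data sets, computed anew, whose bonds form, break and change in order between the same elements and in the same pattern as this one's.

The reactant is a pyrazole carrying an acetyl group: a five-membered ring of two neighbouring nitrogens, N8 and N6, and three carbons, C3, C4 and C9. Going round the ring from N8, the atoms run N6, C3, C4, C9 and back to N8. N8 bears the acetyl group through its carbonyl carbon, C2, which is double-bonded to its oxygen and single-bonded to a methyl group. N6 bears nothing beyond its two ring neighbours. C3 bears a methyl group, and C4 and C9 bear one hydrogen each. Neither structure carries a formal charge, and only this one molecule is drawn on each side: the acetyl group passes from one ring nitrogen to the other.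

With the ring written in alternating single and double bonds, four ring bonds change as well. C3-N6 drops to a single bond and C9-C4 drops to a single bond, while N8-C9 rises to a double bond and C3-C4 rises to a double bond. The nitrogen-nitrogen bond and the ring's order of atoms stay as drawn in both structures.

What is new in the product is the C2-N6 bond: N6 now bears the acetyl group and stands between N8 and the methyl-bearing C3, while N8 is left with its two ring neighbours.

Both barriers are electronic energies in the gas phase, counted from the minimum at the reactant end of the path, on geometries from B3LYP-D3(BJ)/def2-SVP. +0.2 kcal/mol: by so much this step's barrier moves from B3LYP/def2-SVP, 44.2 kcal/mol, to B3LYP-D3(BJ)/def2-SVP, 44.4 kcal/mol. That move has a median of +0.3 kcal/mol in its class (59 steps computed alike) and runs from -0.6 kcal/mol to +0.7 kcal/mol in eight of ten: this step lies inside that span. A small median move, +0.3 kcal/mol: what counts on a next step of this class computed alike is the allowance, 0.9 kcal/mol around the barrier at B3LYP/def2-SVP with the median added: it held in eight of ten or more of these steps. This step's own sum, 44.5 kcal/mol, misses its barrier at B3LYP-D3(BJ)/def2-SVP by 0.1 kcal/mol: within the allowance; taken as it is, the barrier at B3LYP/def2-SVP misses that at B3LYP-D3(BJ)/def2-SVP by 0.2 kcal/mol; this step is one of the 59 steps counted.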